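At the reactant end of the path, before any bond has started to change, every atom of the step still belongs to one molecule, `O=C1CC=C(c2ccccc2Cl)C1`. The reaction as drawn takes that molecule apart into two: `Clc1ccccc1[C:2]1=[CH:8][CH2:9][C:5](=[O:3])[CH2:4]1>>[O+:3]#[C-:5].Clc1ccccc1[C:2]([CH:8]=[CH2:9])=[CH2:4]`.

As drawn, from left to right, this step is a cheletropic loss of carbon monoxide from a cyclic ketone to a diene.

What does the ring hold at this end? Five atoms, which run C2, C8, C9, C5, C4 and back to C2. C5 is the carbonyl carbon, doubly bonded to O3. On either side of it stands a methylene carbon, C9 on one side and C4 on the other. C2 and C8 share the one carbon-carbon double bond of the ring, on the side facing away from C5 in the drawn sequence of atoms: C5 touches neither of them.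

Which bonds must go? C9-C5 breaks and C4-C5 breaks. These are the only two bonds that the drawn structures lose, and both end at C5. With both gone, the five-membered ring is open and C5 has no carbon neighbour left. No pair of atoms that starts apart ends up bonded, so the step makes no new connection.

What becomes of C5 and O3? They leave as carbon monoxide, `[C-:5]#[O+:3]`. C5-O3 is drawn double in the ketone and triple in the small product.

What becomes of the four carbons left behind? They stay in a chain, C4, C2, C8, C9. C2-C4 rises to a double bond. C9-C8 rises to a double bond. C8-C2 drops to a single bond. The chain is now the diene `[CH2:9]=[CH:8][C:2](=[CH2:4])c1ccccc1Cl`, with C4 and C9 as its two methylene ends.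

What stands on the reacting atoms? C2 carries a chlorophenyl group, with the chlorine on the benzene ring carbon next to the one bonded to C2. C8 carries one hydrogen. C9 and C4 carry two hydrogens each, and C5 carries none. The two sides of the ring therefore differ as drawn: C4 is bonded to C2, the carbon with the chlorophenyl group, and C9 is bonded to C8, the carbon with the hydrogen. The chlorophenyl group stays on C2 in the diene.

How far a bond has come means the share that it has made of its change in Wiberg bond order between the path's two ends; energies are electronic, at B3LYP-D3(BJ)/def2-SVP, in the gas phase, counted from the minimum at the reactant end of the path. 53.4 kcal/mol up to the saddle point, +30.0 kcal/mol from end to end of the path. At the saddle point C9-C5 measures 2.17 Å (bond order 0.38) and C4-C5 measures 2.06 Å (bond order 0.45).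

There the two breaking bonds have come 57% of their way on the mean; in its class, 333 steps computed alike, the median is 58% and eight of ten lie between 56% and 60%: this step lies at the lower edge of that span, within a point of its end. Halved at the median of their reaction energies, +28.4 kcal/mol, these steps show a median of 57% at the saddle points of the less uphill half and of 58% in the other half: within a point of each other: in this class the two halves do not part; this step is of the more uphill half. Beside two other classes computed alike, from the most downhill on, each with its median reaction energy and the median of how far the bonds have come at its saddle points: 274 steps of the kind a retro-Diels-Alder loss of dinitrogen from a 3,6-dihydropyridazine to a diene: -31.5 kcal/mol, 38%; 43 steps of the kind a 4 pi electrocyclic ring closure of a pentadienyl cation: -19.5 kcal/mol, 29%; this step's own class, 333 steps: +28.4 kcal/mol, 58%. Eight of ten or more of the steps of this step's class keep within 2 points of its median; allow for as much on a next step of the class. For steps of this kind the more reliable ωB97M-V/def2-TZVP puts the reaction energy about 4 kcal/mol lower than B3LYP-D3(BJ)/def2-SVP does, which would make it about +26 kcal/mol for this step. At ωB97M-V/def2-TZVP the median reaction energy for this step's class would be about +24 kcal/mol in place of +28.4 kcal/mol.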